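`COC(=O)C[C:5]#[N+:8][S-:4].CS[CH:1]=[CH2:6]>>COC(=O)C[C:5]1=[N:8][S:4][CH2:6][C@@H:1]1SC`

`COC(=O)C[C:5]#[N+:8][S-:4].C=CC[CH:1]=[CH2:6]>>C=CC[C@@H:1]1[C:5](CC(=O)OC)=[N:8][S:4][CH2:6]1`

The pair shown is made of two reactions of a single class: each time, from left to right as drawn, a 1,3-dipolar cycloaddition of a nitrile sulfide to an alkene.

The methylthio member and the allyl member start from the same nitrile sulfide, `COC(=O)C[C:5]#[N+:8][S-:4]`: a chain of C5, N8 and S4, with a triple bond C5-N8, a positive charge on N8 and a negative charge on S4, and a methyl ester hanging from C5 through one methylene carbon. Its partner in both is a terminal alkene with the double bond C1-C6, where C6 is a plain methylene end and C1 carries one hydrogen and the group. Each right-hand side is one neutral molecule with a five-membered ring of one sulfur, one nitrogen and three carbons. Two bonds form: C5-C1 and S4-C6. C1-C6 drops to a single bond. C5-N8 is a double bond on the right-hand side, and the charges on N8 and S4 are gone. One group is changed: methylthio in the methylthio member, allyl in the allyl member. On both sides it sits on C1, an atom whose bonds change, attached through its sulfur in the methylthio member and through its methylene carbon in the allyl member. On the right-hand side, C1 is a ring carbon bonded to C5 and C6.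

Reactants and products keep the structures optimised at B3LYP-D3(BJ)/def2-SVP, at whichever level their energy is computed; gas phase and electronic energy are common to the four reaction energies; lower means more negative or less positive, and a lower member is named only where the two differ by more than 1.0 kcal/mol; for both members the reaction energy is taken between the separate, relaxed molecules of the two sides, right-hand side less left-hand side.

At M06-2X/def2-TZVP, -48.8 kcal/mol is computed as the reaction energy of the methylthio member, -50.4 kcal/mol as that of the allyl member: a difference of 1.6 kcal/mol, and the allyl member lies lower.

At ωB97M-V/def2-TZVP the methylthio member shows a reaction energy of -54.7 kcal/mol, the allyl member one of -55.6 kcal/mol: too close to call, the difference being 0.9 kcal/mol.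

The difference, the allyl member's reaction energy less the methylthio member's, is itself a reaction energy: that of a formal exchange, the allyl member's reaction run forwards and the methylthio member's run backwards.

The step from M06-2X/def2-TZVP to ωB97M-V/def2-TZVP changes the reaction energy of the methylthio member by -5.9 kcal/mol and that of the allyl member by -5.2 kcal/mol; with its sign, the difference is -1.6 kcal/mol before and -0.9 kcal/mol after the change, 0.7 kcal/mol apart.

In this class, where 1,143 pairs of 638 reactions are counted, signs aside, the median is 6.0 kcal/mol for a reaction energy's shift and 0.4 kcal/mol for a difference's change, and 0.8 kcal/mol bounds the change in eight pairs out of ten; ranking is possible at M06-2X/def2-TZVP for 896 pairs: at ωB97M-V/def2-TZVP the ranking comes out the same in 829, opposite in none, too close to call in 67; this pair was itself counted for the class.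

In the case of one more pair from this class, take the difference at ωB97M-V/def2-TZVP to be its value at M06-2X/def2-TZVP: within 0.8 kcal/mol of that value eight times out of ten; the lower member stays the lower in 829 of 896 pairs that can be ranked; one reaction energy alone shifts by 6.0 kcal/mol in the median, at least double the 0.4 kcal/mol of a difference; the accuracy of either level is not what these counts test.

This pair's own difference changes by 0.7 kcal/mol between the two settings, within the rule's 0.8 kcal/mol; and a ranking is possible at M06-2X/def2-TZVP (the allyl member lower) but not at ωB97M-V/def2-TZVP.

How often such an estimate holds was counted on some computed cases of the class; for further cases it may hold less often.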